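Here is the reaction as drawn: `CC(C)(F)[C:4]#[CH:7].C[BH:9]C>>CC(C)(F)[C:4](=[CH2:7])[B:9](C)C`. What sits on and next to the reacting atoms? C4 is the inner carbon of the triple bond, and its neighbour outside that bond is a carbon carrying one fluorine and two methyl groups. C7 is the terminal carbon, with one hydrogen of its own. B9 carries two methyl groups and the hydrogen H9. As drawn, from left to right, this step is a hydroboration of an alkyne by a free monomeric borane, boron and hydrogen adding to one side over four centres. You have two molecules on the left: the alkyne `[CH:7]#[C:4]C(C)(C)F` and dimethylborane `C[BH:9]C`. And on the right? One molecule, the alkenylborane `[CH2:7]=[C:4]([B:9](C)C)C(C)(C)F`, with C7 now a methylene end. Which bonds are new? C4-B9 forms, joining boron to the inner carbon, and C7-H9 forms, placing H9 on the terminal carbon. Which bond is gone? B9-H9 breaks. Between C4 and C7 you have a triple bond on the left and a double bond on the right. Throughout this class two molecules become one; everything here is at B3LYP-D3(BJ)/def2-SVP in the gas phase, the geometries and harmonic frequencies too; both reaction energies are differences between the separate, relaxed molecules of the two sides, product side less reactant side. This step's reaction energy is -54.9 kcal/mol in electronic energy and -50.6 kcal/mol with zero-point energy: a correction of +4.3 kcal/mol. Zero-point energy is what vibrations hold even at absolute zero; one molecule made from two has more vibrations than the two had together. Taking every class together, over 22,029 computed steps in which two molecules become one, none larger than 28 non-hydrogen atoms, the corrections have their median at +4.5 kcal/mol; +3.4 kcal/mol to +5.6 kcal/mol holds four in five; where no class is known, add 4.5 kcal/mol to the electronic reaction energy and keep a margin of 1.1 kcal/mol. That count is mostly of cycloadditions, though, and a whole class of any kind can lie outside its margin. Within the class, over 104 counted steps, the correction has its median at +4.4 kcal/mol; +3.8 kcal/mol to +4.6 kcal/mol holds four of five; the step told here stands inside that range. The reaction energy with zero-point energy of a further step of this class is estimated by its electronic reaction energy plus 4.4 kcal/mol, the margin being 0.6 kcal/mol, as far as that range reaches from the median; what the margin covers is the correction's spread, not the error of a reaction energy. Worked on this step, the rule by the count of molecules gives -50.4 kcal/mol; computed: -50.6 kcal/mol; 0.2 kcal/mol apart, inside the count's margin of 1.1 kcal/mol. With the class's median instead, -54.9 kcal/mol plus 4.4 kcal/mol makes -50.5 kcal/mol, 0.1 kcal/mol away from the computed -50.6 kcal/mol, inside the class's margin of 0.6 kcal/mol; the nearer estimate is the class's.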